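The forecaster thought first of a four-centre exchange of sigma bonds on seeing `C=[C:7](C)/[C:2](O)=[N:3]\[C:1](C)=O>>C=[C:7](C)[C:1](C)=O.O[C:2]#[N:3]`. The drawn structures show what changes. In the reactant `C=[C:7](C)/[C:2](O)=[N:3]\[C:1](C)=O`, the acetyl carbon C1 is bonded to the nitrogen N3, N3 is doubly bonded to the hydroxyl-bearing carbon C2, and C2 is bonded to the alkene carbon C7, which also carries a methyl group. In the products, C1 is bonded to C7 in the ketone `C=[C:7](C)[C:1](C)=O`, and C2 and N3 make up the second molecule `O[C:2]#[N:3]`. Between these pictures C1-C7 forms, C2-C7 breaks and C1-N3 breaks. The reacting atoms C7, C2, N3 and C1 form a ring of four atoms at the transition state.

The forecaster reasoned that a ring of this size would give poor overlap. It reasoned that the acetyl carbon would have to bridge two atoms kept apart by the carbon-nitrogen double bond. The forecaster judged that the substituents would give little help: the methyl group on C7 was thought to stabilise the product alkene slightly, and the hydroxyl group on C2 was expected to ease the departure of the small fragment. The methyl group on C1 was expected to be a spectator. The forecaster argued that the topology looked forbidden, so the barrier should be high. The forecaster assumed that the bonds gained and the bonds given up would roughly balance in strength, so that the degree of bond making and bond breaking at the saddle point should be fairly even. On the geometry, the forecaster pictured both bonds to C1 as partial, and it expected the new carbon-carbon contact to be the longer of the two, with the carbon-nitrogen bond stretched beyond a normal single bond.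

Bond orders (Wiberg, IAO basis) and IAO charges are ours, at B3LYP-D3(BJ)/def2-SVP on the geometries of the RGD1 data set. The saddle point and the energies are that set's own: electronic energies at B3LYP-D3/TZVP in the gas phase, each side as the set optimised it, each molecule on its own. The set assigned the saddle point to this reaction with a trained classifier, and it reports no path followed from it at a DFT level.

The geometry of the four-membered ring comes before the energies. For the new bond, the optimised saddle point has C1-C7 measuring 1.79 Å at the transition state. The forecast of 2.05 Å for C1-C7 was 0.26 Å too long. The other bond at the acetyl carbon is found as C1-N3 measuring 1.91 Å. For this bond to nitrogen, the forecast of 1.85 Å for C1-N3 was 0.06 Å too short, which counts as a hit. The guess that C1-C7 would be the longer of the two did not hold. The remaining breaking bond appears as C2-C7 measuring 1.69 Å, and C2-C7 at the transition state, 1.69 Å, is shorter than C1-C7, 1.79 Å.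

The bond orders describe the same picture in another measure. The calculation finds C1-C7 with a bond order of 0.58 at the transition state, next to C2-C7 with a bond order of 0.61 and C1-N3 with a bond order of 0.42. Inside the departing fragment the saddle point shows C2-N3 with a bond order of 2.08. Expressed as shares of each bond's change between reactant and products, C1-C7 has made 57% of its change in bond order, C2-C7 has made 38% of its change in bond order, and C1-N3 has made 62% of its change in bond order. For the two bonds at the acetyl carbon, C1-N3 and C1-C7 are about equally far along at the transition state. For the two breaking bonds, at the transition state, C1-N3 is further along than C2-C7. Over the whole set, on average the three forming and breaking bonds stand at 52% of their change in bond order at the transition state, and the evenness of the changes is expressed by a synchronicity of 0.87 at the transition state. As to where the saddle point stands between the two sides, the blind forecast that the transition state would be central holds: the transition state is central.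

The energies remain. The balance between the two sides is computed as a 30.4 kcal/mol reaction energy. At this level, with the products separate, the reaction is more uphill than the forecaster's rough balance of bond strengths would suggest. The back reaction faces a reverse barrier of 61.5 kcal/mol above the separate products. In the forward direction the saddle point has a barrier above the reactant that comes to 91.9 kcal/mol. On the height of this climb, the blind forecast of 50.0 kcal/mol for the barrier was 41.9 kcal/mol too low.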